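`Cl[C:9]1=[C:8](Cc2ccccc2)[C@@H:6]2CC[C@H:1]1[C:7]2=[O:5]`

C1-C7, C6-C7, C1-C9, C8-C6, C9-C8 and C7-O5 are the bonds that change in `Cl[C:9]1=[C:8](Cc2ccccc2)[C@@H:6]2CC[C@H:1]1[C:7]2=[O:5]>>[O+:5]#[C-:7].Cl[C:9]1=[CH:1]CC[CH:6]=[C:8]1Cc1ccccc1`. In the ketone `[O:5]=[C:7]1[C@H:6]2CC[C@@H:1]1[C:9](Cl)=[C:8]2Cc1ccccc1`, C7 carries O5 and bridges C1 and C6. Those two carbons are also linked by a two-carbon chain on one side and through C9 and C8 on the other, where C9 bears the chlorine and C8 the benzyl group.

What has to happen at these atoms? C1-C7 and C6-C7 break, and C7 leaves with O5 as carbon monoxide, `[C-:7]#[O+:5]`. C1-C9 and C8-C6 each rise to a double bond, and C9-C8 drops to a single bond. The six-membered ring stays, now as the diene `ClC1=CCCC=C1Cc1ccccc1`. C7-O5, drawn double in the ketone, is drawn triple in carbon monoxide. As drawn, from left to right, this step is a cheletropic loss of carbon monoxide from a cyclic ketone to a diene.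

Where do the structures of the calculation come from? The saddle point and the minima on both sides were optimised at B3LYP-D3(BJ)/def2-SVP, and each other level is a single point on those geometries. Two questions stay open for every level: how high is the saddle point above the ketone, and where does the complete step end?

Start with the level of the geometries. The convention for the energies is this: barriers are counted from the reactant at its lowest located minimum; unless something else is named they are given in electronic energy, in the gas phase, at B3LYP-D3(BJ)/def2-SVP. For the saddle point, the calculation arrives at a barrier in electronic energy above the reactant at its lowest located minimum at B3LYP-D3(BJ)/def2-SVP in the gas phase that comes to 35.5 kcal/mol. The complete step carries a 12.7 kcal/mol reaction energy in electronic energy between the separate, relaxed molecules of the two sides at B3LYP-D3(BJ)/def2-SVP in the gas phase.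

Next comes a level with the same basis set. What does B3LYP/def2-SVP give on those geometries? The saddle point now stands at a barrier in electronic energy above the reactant at its lowest located minimum at B3LYP/def2-SVP//B3LYP-D3(BJ)/def2-SVP in the gas phase that comes to 36.7 kcal/mol. For the complete step, this single point yields an 8.1 kcal/mol reaction energy in electronic energy between the separate, relaxed molecules of the two sides at B3LYP/def2-SVP//B3LYP-D3(BJ)/def2-SVP in the gas phase. How large is the shift in the barrier? Going from B3LYP-D3(BJ)/def2-SVP to B3LYP/def2-SVP//B3LYP-D3(BJ)/def2-SVP, in electronic energy in the gas phase, raises the barrier, counted from the reactant at its lowest located minimum, by 1.2 kcal/mol.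

The remaining level has another functional and another basis set. What does M06-2X/6-31G(d) give on the same structures? Its single point places the saddle point at a barrier in electronic energy above the reactant at its lowest located minimum at M06-2X/6-31G(d)//B3LYP-D3(BJ)/def2-SVP in the gas phase that comes to 37.9 kcal/mol. The complete step comes out with an 11.6 kcal/mol reaction energy in electronic energy between the separate, relaxed molecules of the two sides at M06-2X/6-31G(d)//B3LYP-D3(BJ)/def2-SVP in the gas phase. And the shift in the barrier for this last pair of levels? Going from B3LYP-D3(BJ)/def2-SVP to M06-2X/6-31G(d)//B3LYP-D3(BJ)/def2-SVP, in electronic energy in the gas phase, raises the barrier, counted from the reactant at its lowest located minimum, by 2.4 kcal/mol.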